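A: In `FC(F)(F)O[C:5]1=[C:4](Cl)[CH2:9][N:2]=[N:7][CH2:6]1`, chlorine sits on C4 and the trifluoromethoxy group on C5, the two ring carbons joined by the double bond. Methylene carbons flank the nitrogen pair: C9 is bonded to N2, and C6 to N7.

B: And the whole step?

A: As drawn: `FC(F)(F)O[C:5]1=[C:4](Cl)[CH2:9][N:2]=[N:7][CH2:6]1>>FC(F)(F)O[C:5]([C:4](Cl)=[CH2:9])=[CH2:6].[N:2]#[N:7]`. As drawn, from left to right, this step is a retro-Diels-Alder loss of dinitrogen from a 3,6-dihydropyridazine to a diene. C9-N2 and C6-N7 break, C4-C5 drops to a single bond, C9-C4 and C5-C6 rise to double bonds, and N7-N2 becomes a triple bond.

B: What would one expect from the structures alone?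

A: The forecaster reasoned that trading the nitrogen-nitrogen double bond for the triple bond of dinitrogen would drive the reaction. The new conjugation of the diene should add to that drive. For the climb, the forecaster reasoned that the ring would hold the nitrogen pair in the right geometry, and that the product bonds would form as the old ones broke. The chlorine and the trifluoromethoxy group were expected to help the developing diene slightly.

B: So how high is the climb?

A: Energies are given in electronic energy at ωB97M-V/def2-TZVP//B3LYP-D3(BJ)/def2-SVP in the gas phase, unless something else is named, and a barrier is counted from the reactant at its lowest located minimum. For this saddle point the calculation finds a barrier in electronic energy above the reactant at its lowest located minimum at ωB97M-V/def2-TZVP//B3LYP-D3(BJ)/def2-SVP in the gas phase that comes to 12.6 kcal/mol. The blind forecast of 21.0 kcal/mol for the barrier in electronic energy above the reactant at its lowest located minimum at ωB97M-V/def2-TZVP//B3LYP-D3(BJ)/def2-SVP in the gas phase was 8.4 kcal/mol too high.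

B: The path also has a minimum of its own at the reactant end. What does the count give from there?

A: That starting point carries a barrier in electronic energy above the minimum at the reactant end of the path at ωB97M-V/def2-TZVP//B3LYP-D3(BJ)/def2-SVP in the gas phase that comes to 12.6 kcal/mol.

B: Keep the geometries and vary the method. What comes out?

A: The barrier in electronic energy above the reactant at its lowest located minimum in the gas phase, always with the saddle point and the minima on both sides as optimised at B3LYP-D3(BJ)/def2-SVP, comes to 10.2 kcal/mol at B3LYP-D3(BJ)/def2-SVP, 11.3 kcal/mol at M06-2X/6-311+G(d,p), 11.7 kcal/mol at M06-2X/def2-TZVP, 13.3 kcal/mol at ωB97X-D/6-311+G(d,p) and 12.6 kcal/mol at ωB97M-V/def2-TZVP.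

B: And each shift against the level of the geometries?

A: In electronic energy in the gas phase, the change from B3LYP-D3(BJ)/def2-SVP to M06-2X/6-311+G(d,p)//B3LYP-D3(BJ)/def2-SVP raises the barrier, counted from the reactant at its lowest located minimum, by 1.1 kcal/mol. Then, in electronic energy in the gas phase, the change from B3LYP-D3(BJ)/def2-SVP to M06-2X/def2-TZVP//B3LYP-D3(BJ)/def2-SVP raises the barrier, counted from the reactant at its lowest located minimum, by 1.6 kcal/mol. Lastly, in electronic energy in the gas phase, the change from B3LYP-D3(BJ)/def2-SVP to ωB97X-D/6-311+G(d,p)//B3LYP-D3(BJ)/def2-SVP raises the barrier, counted from the reactant at its lowest located minimum, by 3.1 kcal/mol.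

B: What does a continuum around the molecule do?

A: Going from the gas phase to a conductor-like polarizable continuum model of toluene at B3LYP-D3(BJ)/def2-SVP, in electronic energy, moves the barrier, counted from the reactant at its lowest located minimum, by 0.7 kcal/mol, which counts as about the same, and going from the gas phase to the SMD (solvation model based on density) continuum model of toluene at B3LYP-D3(BJ)/def2-SVP, in electronic energy, raises the barrier, counted from the reactant at its lowest located minimum, by 1.3 kcal/mol.

B: And the second solvent?

A: Going from the gas phase to a conductor-like polarizable continuum model of acetonitrile at B3LYP-D3(BJ)/def2-SVP, in electronic energy, raises the barrier, counted from the reactant at its lowest located minimum, by 1.2 kcal/mol, and going from the gas phase to the SMD (solvation model based on density) continuum model of acetonitrile at B3LYP-D3(BJ)/def2-SVP, in electronic energy, raises the barrier, counted from the reactant at its lowest located minimum, by 2.0 kcal/mol.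

B: Where does the step lead, once dinitrogen has formed?

A: The step comes out with a reaction energy in electronic energy between the minima at the two ends of the path at ωB97M-V/def2-TZVP//B3LYP-D3(BJ)/def2-SVP in the gas phase that comes to -38.1 kcal/mol. Beside it stands a reaction energy in electronic energy between the minima at the two ends of the path at B3LYP-D3(BJ)/def2-SVP in the gas phase that comes to -32.9 kcal/mol. The third figure is a reaction energy in electronic energy between the separate, relaxed molecules of the two sides at ωB97M-V/def2-TZVP//B3LYP-D3(BJ)/def2-SVP in the gas phase that comes to -38.6 kcal/mol. The blind forecast of -46.0 kcal/mol for the reaction energy in electronic energy between the separate, relaxed molecules of the two sides at ωB97M-V/def2-TZVP//B3LYP-D3(BJ)/def2-SVP in the gas phase was 7.4 kcal/mol too low.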